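Let us begin at the whiteboard with the drawing and with what sits on the reacting atoms: `COc1ccccc1[C:2]#[N+:8][N-:7][C:4](C)=[CH2:1]>>COc1ccccc1[C:2]1=[N:8][N:7]=[C:4](C)[CH2:1]1`. On C2 we have a phenyl ring, and that ring carries a methoxy group right next to the point of attachment. C4 bears a methyl group, and C1 is a plain methylene end with nothing on it but its two hydrogens. Between C2 and C4 stand the two nitrogens: N8 with the formal plus charge, N7 with the formal minus.

Now we follow the chain along its atoms, C2, N8, N7, C4, C1, and we see its two ends meet. C2-C1 forms, and this is the one new bond in the drawing. The drawn product holds a five-membered ring. Around that ring the other bonds change their drawn order: C2-N8 goes from triple to double, N7-C4 rises to a double bond, and C4-C1 drops to a single bond.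

The step drawn here, read from left to right, is a 1,5-electrocyclisation of an N-vinyl nitrile imine.

That leaves us with some open questions. How close are C2 and C1 at the transition state? How far has each bond travelled by then? Does charge move between the two carbons as they approach each other? And how high is the climb?

We start with the geometry. The transition state, with a single imaginary frequency of 435i cm-1, has a C2-C1 distance of 2.40 Å at the transition state. The finished ring has a C2-C1 distance of 1.51 Å at the product end of the path.

To say how far the bonds have come, we need a definition: by bond order is meant the Wiberg bond order in the IAO basis, by charge the IAO charge, at B3LYP-D3(BJ)/def2-SVP. The new bond shows a C2-C1 bond order of 0.32 at the transition state, and C2-C1 stands at 27% of its change in bond order. Around the ring, the calculation has a C2-N8 bond order of 1.97, a C4-C1 bond order of 1.54 and an N7-C4 bond order of 1.31. This is an early transition state. What about the course of the whole path? Along the path the bonds change in one stage.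

Next we take the two carbons that meet. The computed structures start from C2 with a charge of 0.06 e at the reactant end of the path and arrive at C2 with a charge of 0.05 e at the transition state. The methylene end starts from C1 with a charge of -0.39 e at the reactant end of the path and arrives at C1 with a charge of -0.38 e at the transition state.

Now for the height of the climb. Barriers are counted from the minimum at the reactant end of the path; unless something else is named they are given in electronic energy, in the gas phase, at B3LYP-D3(BJ)/def2-TZVP//B3LYP-D3(BJ)/def2-SVP. For this step the calculation gives a barrier of 18.2 kcal/mol in electronic energy above the minimum at the reactant end of the path at B3LYP-D3(BJ)/def2-TZVP//B3LYP-D3(BJ)/def2-SVP in the gas phase.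

Where does the step end? The computed path closes with a reaction energy of -39.0 kcal/mol in electronic energy between the minima at the two ends of the path at B3LYP-D3(BJ)/def2-TZVP//B3LYP-D3(BJ)/def2-SVP in the gas phase. B3LYP-D3(BJ)/def2-TZVP puts this step's reaction energy too high: on the same geometries ωB97M-V/def2-TZVP gives -50.1 kcal/mol.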